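`COC(=O)[c:6]1[n:8][n:10][cH:3][n:4][n:2]1.C[Si](C)(C)[C:1]#[CH:7]`

Two bonds have to be made, C6-C1 and C3-C7, and none has to be broken outright, in the reaction as drawn: `COC(=O)[c:6]1[n:8][n:10][cH:3][n:4][n:2]1.C[Si](C)(C)[C:1]#[CH:7]>>COC(=O)[C@@:6]12[N:8]=[N:10][C@@H:3]([N:4]=[N:2]1)[CH:7]=[C:1]2[Si](C)(C)C`. The step drawn here, read from left to right, is a Diels-Alder reaction of an azine with an alkyne. The azine `COC(=O)[c:6]1[n:8][n:10][cH:3][n:4][n:2]1` is a six-membered ring of four nitrogen atoms and two carbon atoms, in which C6 and C3 are separated by N2 and N4 on one side and by N8 and N10 on the other. C6 carries the methyl ester group and C3 carries a hydrogen. The alkyne `[CH:7]#[C:1][Si](C)(C)C` is terminal: C1 carries the trimethylsilyl group, C7 carries a hydrogen, and the two are joined by a triple bond. The pairing as drawn joins the silyl-bearing carbon to the ester-bearing carbon, and the two hydrogen-bearing carbons to each other. In the azine ring, C6-N2, C6-N8, N4-C3 and N10-C3 each drops to a single bond, while N2-N4 and N8-N10 each rises to a double bond. The triple bond C1-C7 becomes a double bond. What is new in the product `COC(=O)[C@:6]12[N:8]=[N:10][C@H:3]([CH:7]=[C:1]1[Si](C)(C)C)[N:4]=[N:2]2` is a bicyclic cage: C6 and C3 are bridgeheads joined by three two-atom bridges, N2-N4, N8-N10 and C1-C7, each of them a double bond. C6, with its ester group, and C3, with its hydrogen, are now four-coordinate carbons. The geometries come from B3LYP-D3(BJ)/def2-SVP; the barriers, electronic energies in the gas phase, count from the separated molecules. At B3LYP/def2-SVP this step's barrier is 20.9 kcal/mol, at B3LYP-D3(BJ)/def2-SVP 8.5 kcal/mol: a move by -12.4 kcal/mol. In its class 182 steps are computed alike, median move -9.1 kcal/mol; eight of ten of those steps lie between -10.9 kcal/mol and -7.2 kcal/mol: this step lies under the lower end of that span. The barrier at B3LYP-D3(BJ)/def2-SVP of a next step computed alike is estimated by its barrier at B3LYP/def2-SVP with the class's median added, give or take 1.9 kcal/mol: the sum lay that near in eight of ten or more of the steps counted. With no median added, this step's two barriers, 20.9 kcal/mol and 8.5 kcal/mol, are 12.4 kcal/mol apart; the median puts the sum at 11.8 kcal/mol, a distance of 3.3 kcal/mol: outside the allowance. This step is one of the 182 steps counted.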